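`FC(F)(F)[C:1]#[N+:4][O-:6].C/[N:7]=[CH:8]/CCC#N`

The two reactions differ in one group. In both, the same nitrile oxide `[O-][N+]#CC(F)(F)F` adds across the carbon-nitrogen double bond of an imine whose carbon C8 bears a methylene group, and that methylene carries a cyanomethyl group in one member and a trifluoromethyl group in the other. The cyanomethyl reaction is drawn as `FC(F)(F)[C:1]#[N+:4][O-:6].C/[N:7]=[CH:8]/CCC#N>>C[N:7]1[C:1](C(F)(F)F)=[N:4][O:6][C@@H:8]1CCC#N`, and the imine of the trifluoromethyl member is `C/[N:7]=[CH:8]/CC(F)(F)F`. C8 gains a bond in the reaction, the methylene beside it gains none, and the varied group stands on that methylene, one atom removed from the reacting atoms. The trifluoromethyl group on C1 and the methyl group on N7 are common to both members. From the drawing, C1 bonds to N7 and O6 bonds to C8, so C1-N7 and O6-C8 are the two new bonds, and a ring of five atoms closes through C1, N4, O6, C8 and N7. N7-C8 drops to a single bond, and C1-N4, a triple bond in the drawing, is a double bond in the product ring. Does a group placed one atom off reach the barrier at all, and by how much? Does it show at O6-C8, the new bond nearest the change, or at C1-N7 as well? And where does each reaction end?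

Unless the sentence names something else, read every energy as electronic energy at ωB97M-V/def2-TZVP on geometries from B3LYP-D3(BJ)/def2-SVP in the gas phase and every barrier as measured from the separated molecules. In the calculation, going from the trifluoromethyl member to the cyanomethyl member lowers the barrier in electronic energy above the separated molecules at ωB97M-V/def2-TZVP//B3LYP-D3(BJ)/def2-SVP in the gas phase by 1.1 kcal/mol, from 8.5 kcal/mol to 7.4 kcal/mol. Before the transition states are compared, one convention is needed: bond orders are Wiberg bond orders in the IAO basis and charges are IAO charges, at B3LYP-D3(BJ)/def2-SVP. The new bond at C8, the reacting atom that carries the methylene, is O6-C8. In the optimised structures, O6-C8 at the transition state of the cyanomethyl member, 3.28 Å, is longer than that bond at the transition state of the trifluoromethyl member, 3.02 Å. The other new bond is C1-N7, drawn between the nitrile carbon and the imine nitrogen. Does the change reach this bond, or the charges on the reacting atoms? The two members are about the same in the C1-N7 distance, the charge on C1, the charge on O6, the charge on N7 and the charge on C8, all at the transition state. Which of the two new bonds has come further in each member? C1-N7 is further along than O6-C8 at the transition state of the trifluoromethyl member, and at the transition state of the cyanomethyl member, C1-N7 is further along than O6-C8. Placed on the reaction path, the transition state is early in both members. Both paths end in the ring drawn above, and for the closed ring the calculation has it that the reaction energy in electronic energy between the separate, relaxed molecules of the two sides at ωB97M-V/def2-TZVP//B3LYP-D3(BJ)/def2-SVP in the gas phase for the trifluoromethyl member, -49.5 kcal/mol, is higher than that for the cyanomethyl member, -51.6 kcal/mol. A second reading of the barrier comes from the method that supplied the geometries, where the barrier in electronic energy above the separated molecules at B3LYP-D3(BJ)/def2-SVP in the gas phase for the trifluoromethyl member, 3.1 kcal/mol, and that for the cyanomethyl member, 2.1 kcal/mol, are about the same. Does the O6-C8 distance at the transition state go along with the barrier here? In this pair the lower barrier in electronic energy above the separated molecules at ωB97M-V/def2-TZVP//B3LYP-D3(BJ)/def2-SVP in the gas phase goes with the longer O6-C8 distance at the transition state.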